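`CO[C:7]1=[C:1](OC)[C@H:5](OC(F)(F)F)[C:2]1=O`

The one bond that has to be broken is C2-C5, and the other changes are changes of bond order, all between the labelled carbon atoms of the reaction as drawn: `CO[C:7]1=[C:1](OC)[C@H:5](OC(F)(F)F)[C:2]1=O>>CO[C:7](/[C:1](OC)=[CH:5]/OC(F)(F)F)=[C:2]=O`. The step drawn here, read from left to right, is an electrocyclic ring opening of a cyclobutenone to a vinylketene. The reactant, `CO[C:7]1=[C:1](OC)[C@H:5](OC(F)(F)F)[C:2]1=O`, has a ring of four carbon atoms, which runs C7, C1, C5, C2 and closes back on C7. C7 and C1 share the ring's double bond, and each of them bears a methoxy group. C5 is the one tetrahedral carbon of the ring: it bears a hydrogen and a trifluoromethoxy group, and it is drawn as a stereocentre of defined configuration. C2 is the carbonyl carbon, with C5 and C7 as its ring neighbours and no substituent beyond its oxygen. One bond breaks, C2-C5, which joins the carbonyl carbon to the stereocentre. With that the ring is opened, and the four carbon atoms form a chain running C2, C7, C1, C5. No atom or group departs, so reactant and product are isomers. In the product, `CO[C:7](=[C:2]=O)/[C:1](=[CH:5]/OC(F)(F)F)OC`, C2-C7 rises to a double bond, which gives C2 two double bonds, one to its oxygen and one to C7. C1-C5 rises to a double bond, and C7-C1 drops to a single bond between the two new double bonds. C5 now bears its hydrogen and trifluoromethoxy group on a doubly bonded carbon and is no longer a stereocentre; C7 and the oxygen on C5 are drawn on opposite sides of C1-C5. Counted from the minimum at the reactant end of the path: electronic energies, gas phase, geometries from B3LYP-D3(BJ)/def2-SVP throughout. +0.7 kcal/mol: by so much this step's barrier moves from M06-2X/def2-TZVP, 30.7 kcal/mol, to ωB97M-V/def2-TZVP, 31.4 kcal/mol. Among the 91 steps of its class computed alike the median move is +0.9 kcal/mol; between +0.6 kcal/mol and +1.5 kcal/mol lie eight of ten: this step lies inside that span. The barrier at M06-2X/def2-TZVP with the class's median added came within 0.6 kcal/mol of the barrier at ωB97M-V/def2-TZVP in eight of ten or more of these steps: allow for as much on a next step of the class. Tried on this step: 31.6 kcal/mol expected, 31.4 kcal/mol found at ωB97M-V/def2-TZVP: off by 0.2 kcal/mol, inside the allowance.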